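The bonds to be made and broken can be read straight off the drawn reaction: `CN(C)C(=O)[N-:9]/[N+:5](C)=[N:3]/C.Br[C:1]#[CH:8]>>CN(C)C(=O)[N:9]1[N:5](C)[N:3](C)[C:1](Br)=[CH:8]1`. As drawn, from left to right, this step is a 1,3-dipolar cycloaddition of an azimine to an alkyne. Two bonds have to be made, N3-C1 and N9-C8, and neither partner loses an atom: no bond breaks outright. What gives way is multiple bonding. N3-N5, a double bond in the azimine, drops to a single bond, and C1-C8, the triple bond of the alkyne, drops to a double bond. N5-N9 is drawn as a single bond on both sides of the arrow.

The azimine is a chain of three nitrogens. N9 stands at one end with a formal negative charge and carries a dimethylcarbamoyl group, a carbonyl whose carbon also holds a dimethylamino group. N5 stands in the middle with a formal positive charge and carries a methyl group. N3 stands at the other end and carries a methyl group of its own. The alkyne is bromoacetylene: C1 carries the bromine atom and C8 carries the one hydrogen. The partners are paired in one definite way as drawn: the bromine-bearing C1 goes to the methyl-bearing N3, and the hydrogen-bearing C8 goes to the carbamoyl-bearing N9.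

The product is a ring of five atoms, three nitrogens in a row and two carbons, and it carries no formal charges. The ring's one double bond joins the carbon with bromine to the carbon with hydrogen.

Both barriers are electronic energies in the gas phase, counted from the separated molecules, on geometries from B3LYP-D3(BJ)/def2-SVP. The barrier of this step: 14.5 kcal/mol at M06-2X/def2-TZVP; 13.8 kcal/mol at ωB97M-V/def2-TZVP; the move, -0.7 kcal/mol. Its class, 255 steps computed alike, has a median of -0.9 kcal/mol for that change, with eight of ten from -1.7 kcal/mol to -0.2 kcal/mol: this step lies inside that span. In eight of ten or more of these steps the class's median, added to the barrier at M06-2X/def2-TZVP, gave the barrier at ωB97M-V/def2-TZVP to within 0.8 kcal/mol: on a next step of the class computed alike allow for that much. For this step the sum is 13.6 kcal/mol and the barrier at ωB97M-V/def2-TZVP 13.8 kcal/mol: 0.2 kcal/mol apart, within the allowance.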